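How far along its path does the saddle point of this step lie, and where does that stand among the steps of its class?

Let us start at the reactant end of the path, before any bond has started to change, and look at what is drawn: `CC(C)(C)[C:3]#[N+:5][N-:2][CH:6]=[CH2:4]>>CC(C)(C)[C:3]1=[N:5][N:2]=[CH:6][CH2:4]1`. As drawn, from left to right, this step is a 1,5-electrocyclisation of an N-vinyl nitrile imine.

The reactant is an open chain of five reacting atoms, read in the order C3, N5, N2, C6, C4. C3 is joined to N5 by a triple bond, and N5 bears the formal positive charge. N2 bears the formal negative charge and is joined by single bonds to N5 and to C6. C6 and C4 are joined by a double bond: this is the vinyl group on N2. C4 is the methylene end of that group, with two hydrogens, and C6 bears one hydrogen. At the other end of the chain, C3 bears a tert-butyl group and no hydrogen. N5 and N2 bear no substituent.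

The product is a neutral five-membered ring holding two adjacent nitrogens. Now walk along the chain to see how that ring arises. C3 and C4, the two ends of the chain, are the atoms that meet. C3-C4 forms, and it is the one new bond of this step. C6-C4 drops to a single bond. N2-C6 rises to a double bond. C3-N5, drawn triple in the reactant, is drawn double in the product. No bond breaks.

Count the neighbours to check this. In the reactant, C3 has two neighbours, the tert-butyl carbon and N5; in the product, C4 is its third. C4 has C6 as its one neighbour among the heavy atoms of the reactant; in the product, it has C3 and C6.

Every hydrogen stays where it is drawn in the reactant. In the product, C4 is a ring methylene between C3 and C6. C3 keeps its tert-butyl group, and C6 keeps its hydrogen.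

Counted from the minimum at the reactant end of the path, the energies are electronic, at B3LYP-D3(BJ)/def2-SVP in the gas phase; how far a bond has come is measured by the share made of its change in Wiberg bond order from end to end of the path. 17.3 kcal/mol up to the saddle point, -37.3 kcal/mol from end to end of the path. The saddle point has C3-C4 at 2.40 Å (bond order 0.33). The forming bond has come 26% of its way at the saddle point; the 104 steps of its class computed alike show a median of 26%, eight of ten between 25% and 28%: this step lies at that median. Of these steps the half with a reaction energy of -39.9 kcal/mol or under has its saddle points at a median of 26%, the other half at 27%: within a point of each other: in this class the two halves do not part; this step is of the less downhill half. Three classes computed alike, in the order of their median reaction energies, each with that median and with the median of how far the bonds have come at its saddle points: this step's own class, 104 steps: -39.9 kcal/mol, 26%; 176 steps of the kind a 6 pi electrocyclic ring closure: -22.7 kcal/mol, 40%; 495 steps of the kind a cheletropic loss of sulfur dioxide from a 3-sulfolene to a diene: +1.0 kcal/mol, 54%. In this step's class the bonds have come within 2 points of the class's median in eight of ten or more of the steps: so much to allow for on a next step of the class. With the geometries unchanged, a better level, ωB97M-V/def2-TZVP, gives this step a reaction energy of -48.5 kcal/mol. At ωB97M-V/def2-TZVP the median reaction energy for this step's class would be about -51 kcal/mol in place of -39.9 kcal/mol. At ωB97M-V/def2-TZVP the median reaction energy for the cheletropic loss of sulfur dioxide from a 3-sulfolene to a diene would be about +14 kcal/mol in place of +1.0 kcal/mol.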